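Trust nothing that the drawing does not show, and begin with what it does show. The reaction as drawn is `c1ccc([C:1]#[N+:8][CH2-:4])cc1.COC(=O)C[C:5]#[CH:2]>>COC(=O)C[C:5]1=[CH:2][CH2:4][N:8]=[C:1]1c1ccccc1`.

In `[CH2-:4][N+:8]#[C:1]c1ccccc1`, C1 carries the phenyl ring and is tied to N8 by a triple bond; N8 bears the formal positive charge and is bonded to C4, a methylene end that bears the formal negative charge. In `[CH:2]#[C:5]CC(=O)OC`, C2 is the terminal alkyne carbon and holds its hydrogen, while C5, the inner alkyne carbon, carries a methylene group, and that group leads on to the methyl ester. So the phenyl ring sits on one reacting carbon and the ester chain on another, and C4 and C2 carry hydrogens alone.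

Two bonds form, C1-C5 and C4-C2, and the drawing shows no bond breaking. C5-C2 is drawn triple on the left and double on the right. In `COC(=O)C[C:5]1=[CH:2][CH2:4][N:8]=[C:1]1c1ccccc1`, the phenyl ring stays on C1, the ester chain stays on C5, and C1 is doubly bound to N8. The product as drawn holds a five-membered ring.

The step drawn here, read from left to right, is a 1,3-dipolar cycloaddition of a nitrile ylide to an alkyne.

Unless something else is named, an energy here is an electronic energy at B3LYP-D3(BJ)/def2-SVP in the gas phase and a barrier is counted from the complex of the two partners. The bond orders are of Wiberg's kind, in the IAO basis.

Three questions stay open: how high is the climb, what do the two new bonds measure at its top, and what energy separates the two ends of the path? Start with the place. Where does the transition state lie? The transition state is reached at 28% of the stretch of the path in which the bonds change. What do C1-C5 and C4-C2 measure at that point? Once 28% of the stretch of the path in which the bonds change lies behind, the electronic energy at B3LYP-D3(BJ)/def2-SVP in the gas phase has come to 12.0 kcal/mol above the complex of the two partners; C1-C5 measures 2.44 Å (bond order 0.20), C4-C2 measures 2.46 Å (0.22).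

And what height does that saddle point have as a barrier? The climb comes out as a 12.0 kcal/mol barrier in electronic energy above the complex of the two partners at B3LYP-D3(BJ)/def2-SVP in the gas phase. Beside it stands a 13.6 kcal/mol barrier in electronic energy above the complex of the two partners at ωB97M-V/def2-TZVP//B3LYP-D3(BJ)/def2-SVP in the gas phase.

Early or late, then? Early or late is judged here by the bond orders: on average the two forming bonds have come 20% of their way at the transition state (early under 40%, late over 60%), which makes it early; the place on the way, in per cent of the stretch, is a second measure. The path has a single stage.

Keep the eye on C1 and C5, and on C4 and C2. What do C1-C5 and C4-C2 measure near the close of the stretch? Once 97% of the stretch of the path in which the bonds change lies behind, the electronic energy at B3LYP-D3(BJ)/def2-SVP in the gas phase has come to 65.8 kcal/mol below the complex of the two partners; C1-C5 measures 1.68 Å (bond order 0.96), C4-C2 measures 1.56 Å (1.00). At 97% of that stretch the path is not yet at its end: the energy there lies 18.2 kcal/mol above the minimum at the product end of the path. The calculation finds a -84.0 kcal/mol reaction energy in electronic energy between the minima at the two ends of the path at B3LYP-D3(BJ)/def2-SVP in the gas phase.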